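`[H]/[N:9]=[C:4](\C)C=C.C[NH:3][CH3:8]`

On C4 sit a methyl group and a vinyl group, and C4 is double-bonded to N9, which carries one hydrogen. In the other partner N3 carries one hydrogen and two methyl groups, and C8 is the carbon of one of those methyls. The step as drawn: `[H]/[N:9]=[C:4](\C)C=C.C[NH:3][CH3:8]>>C=C[C:4](C)([NH:9][CH3:8])[NH:3]C`.

Reading the drawing: N3-C4 forms, C8-N9 forms, C8-N3 breaks, and C4-N9 drops to a single bond. So two bonds form and one breaks. C4 goes from three neighbours to four. Each nitrogen has one hydrogen on both sides of the arrow, so no hydrogen moves. The vinyl group has no labelled atom, and its double bond stands in both drawings. At the transition state the reacting atoms N3, C4, N9 and C8 form a ring of four atoms.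

From the structures one would expect the attack of the N3 lone pair on C4 to be the easy part. The forecaster reasoned that the hard part would be the methyl transfer, with C8 passing between two nitrogen lone pairs. In a ring of four the angle at C8 should stay away from the linear arrangement that such a transfer would prefer. Partial breaking of the strong C8-N3 bond should add to the cost. The forecaster expected these costs to put the barrier above anything a simple addition would need. The forecaster reasoned that N3-C4 would therefore close first, and that negative character building on N9 would then pull the methyl across. The forecaster judged the transition state to be central, with the methyl in mid-flight. The path was expected to run in two stages, addition and then methyl migration.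

Now follow the atoms from the reactant end. Convention for every height from here on: what follows is electronic energy at B3LYP-D3(BJ)/def2-SVP in the gas phase wherever nothing else is named, with each barrier counted from the complex of the two partners. Same for the bonds: the bond orders are of Wiberg's kind, in the IAO basis.

Near the start of the stretch, look at N3 and its distance to C4, then at C8 and its distance to N9. 1% into the stretch of the path in which the bonds change, the electronic energy at B3LYP-D3(BJ)/def2-SVP in the gas phase stands at 19.6 kcal/mol above the complex of the two partners; N3-C4 is 2.19 Å long (bond order 0.14), C8-N9 is 2.83 Å long (0.01), C8-N3 is 1.45 Å long (1.02).

Next question for my own later reading: how do the changes line up along the path? N3-C4 reaches half of its change at 28% of the stretch of the path in which the bonds change. C8-N3 reaches half of its change at 66% of that stretch. C8-N9 reaches half of its change at 71% of that stretch. The sequence: the blind forecast that N3-C4 would change before C8-N9 along the path holds: along the path N3-C4 changes before C8-N9. Along the path C8-N3 lags behind N3-C4. The blind forecast that the path would run in two stages does not hold: along the path the bonds change in one stage.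

Where does the transition state lie? The transition state lies at 68% of the stretch of the path in which the bonds change. What do the three contacts look like there? 68% into the stretch of the path in which the bonds change, the electronic energy at B3LYP-D3(BJ)/def2-SVP in the gas phase stands at 80.8 kcal/mol above the complex of the two partners; N3-C4 is 1.50 Å long (bond order 0.89), C8-N9 is 2.27 Å long (0.46), C8-N3 is 2.02 Å long (0.47). At the transition state, N3-C4 is further along than C8-N3. At the transition state, C8-N9 is less advanced than N3-C4. The blind forecast that the transition state would be central does not hold: judged by how far the bond changes have come, the transition state is late.

How high is this saddle point? The climb comes out as an 80.8 kcal/mol barrier in electronic energy above the complex of the two partners at B3LYP-D3(BJ)/def2-SVP in the gas phase. Right beside it stands an 81.6 kcal/mol barrier in electronic energy above the complex of the two partners at ωB97M-V/def2-TZVP//B3LYP-D3(BJ)/def2-SVP in the gas phase. Now the height itself: the blind forecast of 55.0 kcal/mol for the barrier in electronic energy above the complex of the two partners at B3LYP-D3(BJ)/def2-SVP in the gas phase lies 25.8 kcal/mol under the calculated value.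

Last look: C8 between N3 and N9, at the close of the stretch. 98% into the stretch of the path in which the bonds change, the electronic energy at B3LYP-D3(BJ)/def2-SVP in the gas phase stands at 50.0 kcal/mol above the complex of the two partners; N3-C4 is 1.45 Å long (bond order 0.96), C8-N9 is 1.89 Å long (0.91), C8-N3 is 2.34 Å long (0.06). At 98% of that stretch the path is not yet at its end: the energy there lies 54.9 kcal/mol above the minimum at the product end of the path. The calculation gives a reaction energy of -4.9 kcal/mol in electronic energy between the minima at the two ends of the path at B3LYP-D3(BJ)/def2-SVP in the gas phase.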